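I start with the two molecules as drawn. One is `[CH2:7]=[N+:5]=[N-:2]`: a methylene carbon C7, a central nitrogen N5 with a formal positive charge, a terminal nitrogen N2 with a formal negative charge. Three atoms in a row. The other is `CN(C)C(=O)[C:3](C)=[CH2:4]`. Its alkene has two unlike ends. C3 carries a methyl group and the carbonyl carbon of the dimethylamide group. C4 is a plain methylene end with two hydrogens.

Now the product, `CN(C)C(=O)[C@@:3]1(C)[CH2:7][N:5]=[N:2][CH2:4]1`. It holds a ring of five atoms. I trace it: C3, C7, N5, N2, C4, back to C3. So two bonds form. C7-C3 forms, joining the methylene carbon to the substituted alkene carbon. N2-C4 forms, joining the terminal nitrogen to the unsubstituted end. What else must give way? C3-C4 drops to a single bond. C7-N5 drops to a single bond. The formal charges on the nitrogens are gone in the product. C3 ends up with four carbon neighbours.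

My questions are these. Where along the path does the transition state lie? How long are the two new bonds there? How high is the climb? Where does the energy stand when the ring is closing?

I need conventions for the numbers. On energies, barriers are counted from the complex of the two partners; unless something else is named they are given in electronic energy, in the gas phase, at B3LYP-D3(BJ)/def2-SVP. On bonding, by bond order is meant the Wiberg bond order in the IAO basis.

I walk from the reactant end. The thing to watch is the pair of gaps, one at each end of the alkene, with the reacting atoms in a ring of five. I go straight to the top of the profile and look at both gaps there. In the calculation, 42% into the stretch of the path in which the bonds change, the electronic energy at B3LYP-D3(BJ)/def2-SVP in the gas phase stands at 21.6 kcal/mol above the complex of the two partners; C7-C3 is 2.21 Å long (bond order 0.36), N2-C4 is 2.28 Å long (0.31). As for the location of the saddle point, the transition state lies at 42% of the stretch of the path in which the bonds change. I note the verdict that goes with it: judged by how far the bond changes have come, the transition state is early.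

That gives me the height. The climb comes out as a barrier of 21.6 kcal/mol in electronic energy above the complex of the two partners at B3LYP-D3(BJ)/def2-SVP in the gas phase. A second treatment on the same geometry yields a barrier of 23.2 kcal/mol in electronic energy above the complex of the two partners at ωB97M-V/def2-TZVP//B3LYP-D3(BJ)/def2-SVP in the gas phase.

Does anything interrupt the way across? I look for a resting place between the two ends. The computed profile says that the path has a single stage.

Next I ask where each new bond reaches its midpoint. For the carbon-carbon contact, C7-C3 is half changed at 50% of the stretch of the path in which the bonds change. For the nitrogen-carbon contact, N2-C4 is half changed at 56% of that stretch.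

Now the far end. I look at the same two distances once more, and at the energy beside them. Close to the product end, 97% into the stretch of the path in which the bonds change, the electronic energy at B3LYP-D3(BJ)/def2-SVP in the gas phase stands at 13.4 kcal/mol below the complex of the two partners; C7-C3 is 1.60 Å long (bond order 0.94), N2-C4 is 1.68 Å long (0.90).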